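`CO[C:4](=O)[CH-:2][N+:3](C)(C)[CH2:1]/[CH:6]=[CH:7]/C(F)F`

Start with C2, the carbon that carries the negative charge. You will find the ester group on it, through C4, and bonded to it the positively charged nitrogen N3, which holds two methyl groups and the methylene carbon C1. From C1 the chain runs on to the double bond C6-C7, and C7 carries a difluoromethyl group. Here is the step as drawn: `CO[C:4](=O)[CH-:2][N+:3](C)(C)[CH2:1]/[CH:6]=[CH:7]/C(F)F>>CO[C:4](=O)[C@H:2]([N:3](C)C)[C@H:7](C(F)F)[CH:6]=[CH2:1]`.

What changes when you compare the two sides atom by atom? C7-C2 forms, so the charged carbon becomes bonded to the alkene carbon that carries the difluoromethyl group. C1-N3 breaks, and N3 remains on C2 as a neutral nitrogen with its two methyl groups. C6-C1 rises to a double bond, and C7-C6 drops to a single bond. The step drawn here, read from left to right, is a [2,3]-sigmatropic rearrangement of an allylic sulfonium or ammonium ylide.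

The saddle point of this step and the minima on both sides of it were optimised at B3LYP-D3(BJ)/def2-SVP; every other level here is a single point on those same structures. How high is the barrier? What is the reaction energy? And how far do these numbers differ from level to level?

The level is B3LYP-D3(BJ)/def2-SVP in the gas phase, the energies are given in electronic energy and a barrier is counted from the minimum at the reactant end of the path, unless something else is named. For the geometry's own level, the calculation finds a barrier that comes to 3.8 kcal/mol above the minimum at the reactant end of the path, in electronic energy at B3LYP-D3(BJ)/def2-SVP in the gas phase. The step as a whole comes with a -38.0 kcal/mol reaction energy between the minima at the two ends of the path, in electronic energy at B3LYP-D3(BJ)/def2-SVP in the gas phase.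

Now hold the structures still and change the level. The next single point brings a barrier that comes to 9.6 kcal/mol above the minimum at the reactant end of the path, in electronic energy at M06-2X/6-311+G(d,p)//B3LYP-D3(BJ)/def2-SVP in the gas phase. For the whole step, you now have a -35.7 kcal/mol reaction energy between the minima at the two ends of the path, in electronic energy at M06-2X/6-311+G(d,p)//B3LYP-D3(BJ)/def2-SVP in the gas phase. What is the shift in the barrier? Set against B3LYP-D3(BJ)/def2-SVP, M06-2X/6-311+G(d,p)//B3LYP-D3(BJ)/def2-SVP raises the barrier, counted from the minimum at the reactant end of the path, by 5.8 kcal/mol; both barriers are in electronic energy in the gas phase.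

One level remains, and for the saddle point it gives a barrier that comes to 9.2 kcal/mol above the minimum at the reactant end of the path, in electronic energy at M06-2X/6-31G(d)//B3LYP-D3(BJ)/def2-SVP in the gas phase. The two ends of the path are separated there by a -38.6 kcal/mol reaction energy between the minima at the two ends of the path, in electronic energy at M06-2X/6-31G(d)//B3LYP-D3(BJ)/def2-SVP in the gas phase. And the shift in this case? Set against B3LYP-D3(BJ)/def2-SVP, M06-2X/6-31G(d)//B3LYP-D3(BJ)/def2-SVP raises the barrier, counted from the minimum at the reactant end of the path, by 5.4 kcal/mol; both barriers are in electronic energy in the gas phase.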